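In `[CH:9]#[CH:6].C1CC(O[BH:4]OC2CCC2)C1>>C1CC(O[B:4](OC2CCC2)[CH:9]=[CH2:6])C1`, the bonds to be made are C9-B4 and C6-H4, and the bond to be broken is B4-H4. As drawn, from left to right, this step is a hydroboration of an alkyne by a free monomeric borane, boron and hydrogen adding to one side over four centres. The left side holds two molecules. One is ethyne, `[CH:9]#[CH:6]`, whose carbons C9 and C6 share a triple bond and carry one hydrogen each; as drawn, the two carbons differ by their labels alone. The other is the borane `[BH:4](OC1CCC1)OC1CCC1`, in which B4 bears H4 and two cyclobutyloxy groups, each oxygen linking boron to a four-membered carbon ring. The right side holds one molecule, `[CH2:6]=[CH:9][B:4](OC1CCC1)OC1CCC1`, the dicyclobutyl ester of ethenylboronic acid. At B4, a carbon takes the place of a hydrogen, and boron has three neighbours on each side of the arrow. C9-C6 is drawn as a triple bond on the left and as a double bond on the right. In the product, C9 carries B4 and keeps its hydrogen, while C6 carries the former H4 beside its own hydrogen and forms a methylene end. On the left, the four reacting atoms stand as two separate pairs, B4 with H4 and C9 with C6. On the right, they lie in one chain, running from B4 through C9 and C6 to H4. No atom in any of the three structures bears a formal charge. For both reaction energies the reactant side's energy is taken off the product side's: a difference between the separate, relaxed molecules of the two sides; the class is one in which two molecules become one; geometries, harmonic frequencies and energies are all computed at B3LYP-D3(BJ)/def2-SVP in the gas phase. This step has an electronic reaction energy of -53.6 kcal/mol; with zero-point energy it stands at -49.4 kcal/mol: a correction of +4.2 kcal/mol. The correction is a change in zero-point energy, the energy that every vibration keeps even at absolute zero: two molecules end as one, so free motion has turned into further vibrations, and the product side holds more zero-point energy. Across all classes, over 22,029 computed steps in which two molecules become one (none larger than 28 non-hydrogen atoms), the corrections centre on a median of +4.5 kcal/mol, with four in five between +3.4 kcal/mol and +5.6 kcal/mol; where no class is known, add 4.5 kcal/mol to the electronic reaction energy and keep a margin of 1.1 kcal/mol. That margin comes from the classes counted, most of them cycloadditions, and holds less often outside them. Narrowed to this class (104 counted steps) the median correction is +4.4 kcal/mol and four in five fall between +3.8 kcal/mol and +4.6 kcal/mol; this step lies inside that range. For a further step of the class: add 4.4 kcal/mol to its electronic reaction energy to obtain the one with zero-point energy; margin 0.6 kcal/mol, that range's farthest reach from its median; what the margin covers is the correction's spread, not the error of a reaction energy. Here the rule by the count of molecules yields -49.1 kcal/mol and the calculation -49.4 kcal/mol: a gap of 0.3 kcal/mol, inside that rule's margin of 1.1 kcal/mol. The class's rule on this step: -53.6 kcal/mol plus 4.4 kcal/mol gives -49.2 kcal/mol, 0.2 kcal/mol from the computed -49.4 kcal/mol, inside the class's margin of 0.6 kcal/mol; the nearer estimate is the class's.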